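`[Cl:2][C:7][Cl:4].CC(C)(c1cc(F)cc(F)c1)[C:5]#[CH:9]`

Which bonds have to be made and which broken among C7, C5 and C9? Read the reaction as drawn: `[Cl:2][C:7][Cl:4].CC(C)(c1cc(F)cc(F)c1)[C:5]#[CH:9]>>CC(C)(c1cc(F)cc(F)c1)[C:5]1=[CH:9][C@@:7]1([Cl:2])[Cl:4]`. The step drawn here, read from left to right, is an addition of a singlet carbene to an alkyne (a cyclopropene forms).

What are the two molecules? One is dichlorocarbene: a single carbon, C7, that carries two chlorine atoms, Cl2 and Cl4, and nothing else. You find no hydrogen on C7, and it has two bonds as drawn. The other is a terminal alkyne, with C5 and C9 joined by the triple bond. C9 is the end of the chain and carries one hydrogen.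

And what sits on C5? A quaternary carbon, which bears two methyl groups and a phenyl ring. That ring has two fluorine atoms, each meta to the point of attachment. None of these groups has a bond that changes in the step as drawn.

Now to the bonds themselves. Two bonds form, C7-C9 and C7-C5, and both of them end on the carbene carbon. Does any bond break outright? As drawn, none does: C5 and C9 stay joined, and the triple bond between them becomes a double bond.

What is new in the product? A three-membered ring of C5, C9 and C7, with the double bond between C5 and C9. C7 now bears four atoms: C5, C9, Cl2 and Cl4. C9 still has its hydrogen, and C5 still has its quaternary carbon.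

The geometries come from B3LYP-D3(BJ)/def2-SVP; the barriers, electronic energies in the gas phase, count from the complex of the two partners. The two molecules first bind to a complex that lies 5.0 kcal/mol below them at M06-2X/def2-TZVP; from the separated molecules the saddle point stands at 1.2 kcal/mol: the barriers here count from the complex, where the climb starts. 6.2 kcal/mol at M06-2X/def2-TZVP, 6.9 kcal/mol at ωB97M-V/def2-TZVP: this step's barrier moves by +0.7 kcal/mol between the two. Eight of ten of the 111 steps of its class computed alike show a move between +0.4 kcal/mol and +1.6 kcal/mol, with a median of +0.9 kcal/mol: this step lies inside that span. Add the class's median to a barrier at M06-2X/def2-TZVP: in eight of ten or more of these steps the sum lay within 0.7 kcal/mol of the barrier at ωB97M-V/def2-TZVP; on a next step of the class allow for as much. On this step itself 6.2 kcal/mol with the median added gives 7.1 kcal/mol, 0.2 kcal/mol from the 6.9 kcal/mol at ωB97M-V/def2-TZVP: within that allowance; without the median added the miss is 0.7 kcal/mol; this step is itself among the 111 steps counted.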